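The diazo compound `CC(=O)[CH:9]=[N+:4]=[N-:3]` carries an acetyl group and one hydrogen on its carbon C9. C9 is bonded to N4, and N4 in turn to the terminal N3. The drawing places a formal positive charge on N4 and a formal negative charge on N3. The alkyne `CCC[C:5]#[C:1]C` has its triple bond between C1 and C5, with a methyl group on C1 and a propyl chain on C5. Both substituents are alkyl groups, and the two alkyne carbons carry nothing else.

The two ends of the diazo unit, C9 and N3, meet the two ends of the triple bond, so a ring of five atoms closes with N4 inside it. Two pairings are possible. Path 2, drawn as `CC(=O)[CH:9]=[N+:4]=[N-:3].CCC[C:5]#[C:1]C>>CCC[C:5]1=[C:1](C)[N:3]=[N:4][C@@H:9]1C(C)=O`, forms C9-C5 and N3-C1 and leads to `CCCC1=C(C)N=N[C@@H]1C(C)=O`. Path 1, drawn as `CC(=O)[CH:9]=[N+:4]=[N-:3].CCC[C:5]#[C:1]C>>CCC[C:5]1=[C:1](C)[C@H:9](C(C)=O)[N:4]=[N:3]1`, forms C9-C1 and N3-C5 and leads to `CCC[C:5]1=[C:1](C)[C@H:9](C(C)=O)[N:4]=[N:3]1`. On either path C9-N4 drops to a single bond and C5-C1 drops to a double bond.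

From the structures, the two paths would differ only in which alkyl group stands beside which end of the diazo unit. The forecaster reasoned that a propyl chain would fill more space beside a forming bond than a methyl group. The forecaster judged that the acetyl-bearing end C9 would be the one to suffer from that space, and that the slender nitrogen end would tolerate the propyl chain. The forecaster argued that propyl would be a slightly stronger donor than methyl, and that C1 would be marginally the more electrophilic carbon. The forecaster reasoned that the nucleophilic C9 should therefore seek C1. The forecaster expected that path 1 would have the lower barrier.

Unless something else is named, an energy here is an electronic energy at ωB97M-V/def2-TZVP on geometries from B3LYP-D3(BJ)/def2-SVP in the gas phase and a barrier is counted from the separated molecules. The blind forecast that path 1 would have the lower barrier does not hold: the barrier in electronic energy above the separated molecules at ωB97M-V/def2-TZVP//B3LYP-D3(BJ)/def2-SVP in the gas phase on path 2, 19.9 kcal/mol, and that on path 1, 20.1 kcal/mol, are about the same.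

In the computed structures of both transition states the reacting atoms form a ring of five atoms, and the acetyl group is s-trans, its oxygen on the side of its bond to C9 away from the double bond C9-N4. How far have the new bonds come at these two points? The bond orders are of Wiberg's kind, in the IAO basis, at B3LYP-D3(BJ)/def2-SVP. Take the pairing of C9 with the propyl-bearing C5: C9-C5 stands at 29% of its change in bond order at the transition state of path 2, and N3-C1 stands at 27% of its change in bond order. Now the other pairing, with C9 on the methyl-bearing C1: C9-C1 stands at 28% of its change in bond order at the transition state of path 1, and N3-C5 stands at 27% of its change in bond order. At the transition state of path 1, C9-C1 and N3-C5 are about equally far along. As to the position along the reaction coordinate, the transition state is early in both paths. Set side by side, the two paths are about the same in the mean share of their change in bond order that the two forming bonds have made and the synchronicity, all at the transition state.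

How far apart do the two barriers stand? The barrier in electronic energy above the separated molecules at ωB97M-V/def2-TZVP//B3LYP-D3(BJ)/def2-SVP in the gas phase of path 1 and that of path 2 lie 0.2 kcal/mol apart, which counts as about the same. Path 2 and path 1 lie too close to name a winner.

The products are two ring isomers that differ in where the methyl and propyl groups stand relative to C9. For these two rings, the reaction energy in electronic energy between the separate, relaxed molecules of the two sides at ωB97M-V/def2-TZVP//B3LYP-D3(BJ)/def2-SVP in the gas phase on path 2, -49.9 kcal/mol, and that on path 1, -49.5 kcal/mol, are about the same. The barriers can also be set side by side once more: the barrier in electronic energy above the separated molecules at B3LYP-D3(BJ)/def2-SVP in the gas phase on path 2, 15.3 kcal/mol, and that on path 1, 16.0 kcal/mol, are about the same.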